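`N#Cc1cccc([N:9]=[N+:8]=[N-:1])c1.NC(=O)[CH:6]=[CH2:2]`

Two bonds have to be made, N9-C6 and N1-C2, and as drawn none has to be broken; the whole change stands on the board as `N#Cc1cccc([N:9]=[N+:8]=[N-:1])c1.NC(=O)[CH:6]=[CH2:2]>>N#Cc1cccc([N:9]2[N:8]=[N:1][CH2:2][C@H:6]2C(N)=O)c1`. Let us read the partners one at a time. In the azide, `N#Cc1cccc([N:9]=[N+:8]=[N-:1])c1`, the chain runs N9, N8, N1: N9 is joined to a benzene ring that carries a cyano group in the meta position, N8 bears the formal positive charge and N1 the formal negative one. In the alkene, `NC(=O)[CH:6]=[CH2:2]`, C6 carries the amide group and one hydrogen, and C2 is the terminal methylene end. The new bonds join N9 to the substituted carbon C6 and N1 to the terminal carbon C2. That closes a ring of five atoms: N9, N8, N1, C2 and C6. Inside this ring C6-C2 drops to a single bond, and so does N9-N8, while N8-N1 is drawn double on both sides of the arrow. The formal charges are gone in the product, `N#Cc1cccc([N:9]2[N:8]=[N:1][CH2:2][C@H:6]2C(N)=O)c1`, and C6 is drawn as a stereocentre.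

As drawn, from left to right, this step is a 1,3-dipolar cycloaddition of an azide to an alkene.

Two conventions go on the board now. Barriers are counted from the complex of the two partners; unless something else is named they are given in electronic energy, in the gas phase, at B3LYP-D3(BJ)/def2-SVP. The bond orders are of Wiberg's kind, in the IAO basis. The path has a single stage.

We put our finger on N9 and C6, and on N1 and C2: at 2% of the stretch of the path in which the bonds change the electronic energy at B3LYP-D3(BJ)/def2-SVP in the gas phase is 6.9 kcal/mol above the complex of the two partners, with N9-C6 at 2.51 Å (bond order 0.05), N1-C2 at 2.64 Å (0.06).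

Where does the transition state lie? The transition state lies at 46% of the stretch of the path in which the bonds change. The reacting atoms there form a ring of five atoms, and the arrangement is s-trans: the oxygen of the non-reacting carbonyl group on C6 stands on the side of its bond to C6 away from the double bond C6-C2.

How high does that saddle stand? The calculation comes to a 16.1 kcal/mol barrier in electronic energy above the complex of the two partners at B3LYP-D3(BJ)/def2-SVP in the gas phase. Beside it we write a 21.2 kcal/mol barrier in electronic energy above the complex of the two partners at ωB97M-V/def2-TZVP//B3LYP-D3(BJ)/def2-SVP in the gas phase.

How far have the two forming bonds come there? The two forming bonds have made 36% of their change in bond order at the transition state, on average: by that measure (under 40% early, over 60% late) it is early; where it lies on the way, in per cent of the stretch, is another measure.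

We return to N9, C6, N1 and C2 a step along the path: at 49% of the stretch of the path in which the bonds change the electronic energy at B3LYP-D3(BJ)/def2-SVP in the gas phase is 16.0 kcal/mol above the complex of the two partners, with N9-C6 at 2.12 Å (bond order 0.35), N1-C2 at 2.03 Å (0.46).

The point at 49% of that stretch is not the path's end: its energy stands 39.7 kcal/mol above the minimum at the product end of the path. The step comes with a reaction energy in electronic energy between the minima at the two ends of the path at B3LYP-D3(BJ)/def2-SVP in the gas phase that comes to -23.7 kcal/mol.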